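Six atoms make up the ring of the saddle point in this step, `C/[CH:2]=[CH:7]/[CH:1]=[CH:9]/Cl.CN(C)C(=O)C[CH:6]=[O:3]>>CN(C)C(=O)C[C@@H:6]1[C@H:9](Cl)[CH:1]=[CH:7][C@H:2](C)[O:3]1`: C9, C1, C7, C2, O3 and C6, in an endo transition state. The step drawn here, read from left to right, is a hetero-Diels-Alder reaction of a diene with a heterodienophile. The drawing tells us what has to happen. C9 carries the chlorine, C2 carries the methyl group, and C6 carries the chain that ends in the dimethylamide group. Two bonds form, C9-C6 and C2-O3. C6-O3 drops to a single bond, C9-C1 and C7-C2 drop to single bonds, and C1-C7 rises to a double bond.

What has to be known before a barrier for this step can be quoted? The saddle point and the minima on both sides were optimised at B3LYP-D3(BJ)/def2-SVP in the gas phase, and every other level is a single point on those structures. How high is the barrier at the geometry's own level? What does each other level give? How far does each stand from the geometry's own number?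

Here the level is B3LYP-D3(BJ)/def2-SVP in the gas phase, energies are told in electronic energy and a barrier is measured from the separated molecules, save where something else is named. The saddle point carries a barrier of 16.2 kcal/mol at B3LYP-D3(BJ)/def2-SVP in the gas phase, in electronic energy, above the separated molecules. Is that number a property of the step alone, or of the level too? A single point on the same structures gives a barrier of 26.6 kcal/mol at B3LYP/6-31G(d)//B3LYP-D3(BJ)/def2-SVP in the gas phase, in electronic energy, above the separated molecules. Next comes a barrier of 16.7 kcal/mol at B3LYP-D3(BJ)/6-31G(d)//B3LYP-D3(BJ)/def2-SVP in the gas phase, in electronic energy, above the separated molecules. Turning to another functional, the calculation has a barrier of 19.7 kcal/mol at ωB97X-D/def2-SVP//B3LYP-D3(BJ)/def2-SVP in the gas phase, in electronic energy, above the separated molecules. A change of basis set brings a barrier of 22.0 kcal/mol at ωB97X-D/6-311+G(d,p)//B3LYP-D3(BJ)/def2-SVP in the gas phase, in electronic energy, above the separated molecules. The remaining single point carries a barrier of 24.1 kcal/mol at ωB97X-D/def2-TZVP//B3LYP-D3(BJ)/def2-SVP in the gas phase, in electronic energy, above the separated molecules.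

Does the other end of the path depend on the level as well? The step starts from a reaction energy of -29.9 kcal/mol at B3LYP-D3(BJ)/def2-SVP in the gas phase, in electronic energy, between the separate, relaxed molecules of the two sides. In the same order of levels, there is a reaction energy of -21.1 kcal/mol at B3LYP/6-31G(d)//B3LYP-D3(BJ)/def2-SVP in the gas phase, in electronic energy, between the separate, relaxed molecules of the two sides. Then comes a reaction energy of -29.5 kcal/mol at B3LYP-D3(BJ)/6-31G(d)//B3LYP-D3(BJ)/def2-SVP in the gas phase, in electronic energy, between the separate, relaxed molecules of the two sides. The next entry is a reaction energy of -34.7 kcal/mol at ωB97X-D/def2-SVP//B3LYP-D3(BJ)/def2-SVP in the gas phase, in electronic energy, between the separate, relaxed molecules of the two sides. After it stands a reaction energy of -30.1 kcal/mol at ωB97X-D/6-311+G(d,p)//B3LYP-D3(BJ)/def2-SVP in the gas phase, in electronic energy, between the separate, relaxed molecules of the two sides. The series closes with a reaction energy of -27.9 kcal/mol at ωB97X-D/def2-TZVP//B3LYP-D3(BJ)/def2-SVP in the gas phase, in electronic energy, between the separate, relaxed molecules of the two sides.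

That leaves the third question, asked of the barrier, level by level. Set against B3LYP-D3(BJ)/def2-SVP, B3LYP/6-31G(d)//B3LYP-D3(BJ)/def2-SVP raises the barrier, counted from the separated molecules, by 10.4 kcal/mol; both barriers are in electronic energy in the gas phase. Next, set against B3LYP-D3(BJ)/def2-SVP, B3LYP-D3(BJ)/6-31G(d)//B3LYP-D3(BJ)/def2-SVP moves the barrier, counted from the separated molecules, by 0.5 kcal/mol: the two values count as about the same; both barriers are in electronic energy in the gas phase. For the other functional, set against B3LYP-D3(BJ)/def2-SVP, ωB97X-D/def2-SVP//B3LYP-D3(BJ)/def2-SVP raises the barrier, counted from the separated molecules, by 3.5 kcal/mol; both barriers are in electronic energy in the gas phase. Then, set against B3LYP-D3(BJ)/def2-SVP, ωB97X-D/6-311+G(d,p)//B3LYP-D3(BJ)/def2-SVP raises the barrier, counted from the separated molecules, by 5.8 kcal/mol; both barriers are in electronic energy in the gas phase. And at the end of the series, set against B3LYP-D3(BJ)/def2-SVP, ωB97X-D/def2-TZVP//B3LYP-D3(BJ)/def2-SVP raises the barrier, counted from the separated molecules, by 7.9 kcal/mol; both barriers are in electronic energy in the gas phase.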